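How far along its path does the saddle point of this step lie, `O=[N+]([O-])c1ccc([C:9]2=[CH:10][C@@:8]3(C(F)(F)F)[C:2](=O)[O:5][C@@H:6]2[CH:11]=[CH:1]3)cc1>>O=[C:2]=[O:5].O=[N+]([O-])c1ccc(-[c:9]2[cH:6][cH:11][cH:1][c:8](C(F)(F)F)[cH:10]2)cc1`, and where does that stand among the steps of its kind?

Two bonds have to break, C8-C2 and C6-O5, and no bond forms between atoms that were apart in the reactant. As drawn, from left to right, this step is a retro-Diels-Alder loss of carbon dioxide from the bicyclic adduct of a 2-pyrone and an alkyne.

Let us read the reactant atom by atom. C8 and C6 are the two bridgehead carbons, and three bridges of two atoms each join them. One bridge is the ester link: C2, the carbonyl carbon, is bonded to C8, and O5, the ester oxygen, is bonded to C6. Another bridge is C10 and C9, with a double bond between them; C10 is bonded to C8 and C9 to C6. The remaining bridge is C1 and C11, again with a double bond between them; C1 is bonded to C8 and C11 to C6.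

Now the groups at these atoms. C8, at one end of the breaking C8-C2 bond, carries the trifluoromethyl group. C6, at one end of the breaking C6-O5 bond, carries one hydrogen, and its neighbour C9 carries the para-nitrophenyl group. C10, C1 and C11 each carry one hydrogen. The nitro group stands on the aryl ring, opposite the link to C9.

What leaves is the ester bridge with its carbonyl oxygen: carbon dioxide, in which O5-C2 rises to a double bond. The other product has a six-membered carbon ring. Walk round it from C9: then C6, C11, C1, C8, C10, and back to C9. These six atoms are already joined in this sequence in the reactant. In the product, C8-C1, C8-C10, C11-C6 and C6-C9 gain double-bond character, while C1-C11 and C10-C9, drawn double in the reactant, stand as ring bonds of the product. The trifluoromethyl group stays on C8 and the para-nitrophenyl group stays on C9, with C10 between them, so the two groups stand meta to each other on the new ring.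

How far, then, have C8-C2 and C6-O5 come at the saddle point?

Energies are electronic, at B3LYP-D3(BJ)/def2-SVP in the gas phase, counted from the minimum at the reactant end of the path; how far a bond has come means the share made of its change in Wiberg bond order between the path's two ends. 15.2 kcal/mol up to the saddle point, -55.9 kcal/mol from end to end of the path. The saddle point in numbers: C8-C2 1.81 Å (bond order 0.58) and C6-O5 1.89 Å (bond order 0.47). On the mean the two breaking bonds have come 41% of their way at the saddle point; the 372 steps of its class computed alike show a median of 39%, eight of ten between 36% and 41%: this step lies at the upper edge of that span, within a point of its end. Cut in two at their median reaction energy, -53.4 kcal/mol, these steps stand so: the more downhill half has its saddle points at a median of 39%, the other half at 39%: within a point of each other: in this class the two halves do not part; this step is of the more downhill half. Three classes computed alike, in the order of their median reaction energies, each with that median and with the median of how far the bonds have come at its saddle points: this step's class, 372 steps: -53.4 kcal/mol, 39%; a 1,3-dipolar cycloaddition of a nitrile sulfide to a carbonyl group, 66 steps: -23.5 kcal/mol, 32%; a loss of carbon dioxide from a 1,3,4-oxathiazol-2-one to a nitrile sulfide, 237 steps: +8.3 kcal/mol, 62%. In 0 of every 100 steps of this step's class the bond that stands in C8-C2's place is further along at the saddle point than the one in C6-O5's, in 83 the other way round; in 17 the two are level or no call can be made; for this step no call can be made. In this step's class the bonds have come within 3 points of the class's median in eight of ten or more of the steps: so much to allow for on a next step of the class. At the more reliable ωB97M-V/def2-TZVP the median reaction energy for the 1,3-dipolar cycloaddition of a nitrile sulfide to a carbonyl group would be about -36 kcal/mol in place of -23.5 kcal/mol. At ωB97M-V/def2-TZVP the median reaction energy for the loss of carbon dioxide from a 1,3,4-oxathiazol-2-one to a nitrile sulfide would be about +17 kcal/mol in place of +8.3 kcal/mol.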